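`C[C@H:7]1[CH:3]=[C:5](C=O)[CH2:6][C:1]1=[O:9]>>C/[CH:7]=[CH:3]/[C:5](C=O)=[CH2:6].[C-:1]#[O+:9]`

`C[C@@H:7]1[CH:3]=[C:5](c2ccc(Br)cc2)[CH2:6][C:1]1=[O:9]>>C/[CH:7]=[CH:3]/[C:5](c1ccc(Br)cc1)=[CH2:6].[C-:1]#[O+:9]`

The pair shown is made of two reactions of a single class: from left to right as drawn, a cheletropic loss of carbon monoxide from a cyclic ketone to a diene each time.

The one change between the two structures is the group on C5: the formyl member carries a formyl group there, the 4-bromophenyl member a 4-bromophenyl group. On the left-hand side of each reaction stands a single molecule, a five-membered ring of C1, C3, C5, C6 and C7. In that ring, C1 is the ketone carbon bearing O9, C3 and C5 share a double bond, and C7 bears a methyl group. On the right-hand side stand two molecules: an open-chain diene built on C7, C3, C5 and C6, and carbon monoxide, made of C1 and O9. In both reactions C7-C1 and C6-C1 break, and the ring is gone. C7-C3 rises to a double bond, and so does C5-C6. C3-C5 drops to a single bond. C1-O9 rises to a triple bond. The changed group therefore sits directly on an atom whose bonds change, on both sides. On the left, C5 is a ring atom next to C6, the atom bonded to C1. On the right, C5 is an inner carbon of the diene, between C3 and C6.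

Lower means more negative or less positive, and a lower member is named only where the two differ by more than 1.0 kcal/mol; what is compared throughout is the electronic reaction energy in the gas phase; a reaction energy is, for both members, the difference between the separate, relaxed molecules of the two sides, left-hand side subtracted from right-hand side; the same structures, those optimised at B3LYP-D3(BJ)/def2-SVP, are used at both levels.

The formyl member's reaction energy at B3LYP/def2-SVP amounts to 24.6 kcal/mol, the 4-bromophenyl member's to 26.7 kcal/mol: the formyl member is lower in reaction energy by 2.1 kcal/mol.

At B3LYP-D3(BJ)/def2-SVP, 28.5 kcal/mol is computed as the reaction energy of the formyl member, 30.2 kcal/mol as that of the 4-bromophenyl member; the difference comes to 1.7 kcal/mol, and the lower value belongs to the formyl member.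

The 4-bromophenyl member's reaction energy less the formyl member's equals the energy of an exchange on paper, in which the 4-bromophenyl member's reaction runs forwards and the formyl member's backwards.

Between B3LYP/def2-SVP and B3LYP-D3(BJ)/def2-SVP the shifts in reaction energy are +3.9 kcal/mol for the formyl member, +3.5 kcal/mol for the 4-bromophenyl member; the difference was +2.1 kcal/mol and becomes +1.7 kcal/mol: a change of 0.4 kcal/mol.

In this class, where 320 pairs of 264 reactions are counted, signs aside, the median is 3.9 kcal/mol for a reaction energy's shift and 0.2 kcal/mol for a difference's change, and 0.4 kcal/mol bounds the change in eight pairs out of ten; a lower member is named at B3LYP/def2-SVP in 192 pairs; at B3LYP-D3(BJ)/def2-SVP that member stays lower in 178, gives way in none, and the call is too close in 14; that count includes this pair.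

If a further pair from the class is to be judged, no correction is applied: the difference at B3LYP/def2-SVP is taken over at B3LYP-D3(BJ)/def2-SVP, and eight times out of ten that misses by 0.4 kcal/mol or less; the ranking is kept in 178 of 192 ranked pairs; for a single reaction energy the median shift is 3.9 kcal/mol, two times the difference's 0.2 kcal/mol or more; agreement between the two settings is counted; the accuracy of either level is a separate matter.

Held against that rule, this pair's difference changes by 0.4 kcal/mol, within the rule's 0.4 kcal/mol; at B3LYP/def2-SVP as at B3LYP-D3(BJ)/def2-SVP, the lower reaction energy belongs to the formyl member.

How often such an estimate holds was counted on some computed cases of the class; for further cases it may hold less often.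

B3LYP-D3(BJ)/def2-SVP puts the reaction energies too high: on the same geometries ωB97M-V/def2-TZVP gives +24.5 kcal/mol for the formyl member and +24.7 kcal/mol for the 4-bromophenyl member. By those values the two reaction energies are too close to rank.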